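Begin with what the forecaster could see: the two structures, the bonds that change, the level, the medium and what was asked. What it could not see was any number from the calculation. You have the same view now: `C=C/[CH:2]=[N+:8](\C)[CH2-:6].CO[C:4]#[CH:7]>>C=C[C@H:2]1[N:8](C)[CH2:6][CH:7]=[C:4]1OC`.

As drawn, from left to right, this step is a 1,3-dipolar cycloaddition of an azomethine ylide to an alkyne.

Partner A is `C=C/[CH:2]=[N+:8](/[CH2-:6])C`, which bears C2, C6 and N8, and partner B is `[CH:7]#[C:4]OC`, which bears C4 and C7.

Read the structures with me. In partner A, N8 carries the positive charge and a double bond to C2, which bears the vinyl group, and C6 is a methylene end with the negative charge. In partner B, C4 bears the methoxy group and C7 is the terminal alkyne carbon with its hydrogen. C2-C4 and C6-C7 form, so a five-membered ring closes through N8, C2-N8 drops to a single bond, and the product has a double bond between C4 and C7.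

How high should the barrier be? The forecaster argued that an azomethine ylide would want an electron-poor partner and that the methoxy group made this alkyne electron-rich. It expected a mediocre orbital match and a barrier pushed up by it. It still expected the reactive ylide and the strongly exothermic ring closure to keep that barrier in check.

And the two new bonds? The forecaster thought C6 was the softer, more nucleophilic end of the ylide and expected C6-C7 to be the more developed bond at the transition state. The forecaster expected C2-C4 to trail, with the vinyl group on C2 and the oxygen lone pair on C4 resisting the approach.

Where on the path should the transition state sit? The forecaster reasoned that both distances would still be long beside the final single bonds and that the alkyne would be only partly bent. It concluded that the transition state would be central.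

Now open the calculation. The saddle point it locates has a single imaginary frequency of 280i cm-1. Its geometry holds C2-C4 at 2.48 Å at the transition state. The forecast of 2.42 Å for C2-C4 was 0.06 Å too short, which counts as a hit. Next comes C6-C7 at 2.53 Å. The forecast of 2.22 Å for C6-C7 was 0.31 Å too short. For scale, compare C2-C4 at 1.51 Å at the product end of the path and C6-C7 at 1.51 Å.

One convention comes in here: by bond order is meant the Wiberg bond order in the IAO basis, by charge the IAO charge, at B3LYP-D3(BJ)/def2-SVP. What do the new bonds look like in those terms? The saddle point carries a bond order of 0.17 for C2-C4 at the transition state and a bond order of 0.20 for C6-C7. The partners' own bonds show a bond order of 1.28 for C2-N8, a bond order of 1.36 for N8-C6 and a bond order of 2.54 for C4-C7. The two forming bonds have made 17% of their change in bond order on average. Turning to the place of this saddle point on the path, the blind forecast that the transition state would be central does not hold: the transition state is early. The path has a single stage.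

What about charge between the two molecules? Here partner A has given up 0.13 e of charge at the transition state, and partner B has taken up 0.13 e of charge at the transition state.

That leaves the energies. Unless something else is named, an energy here is an electronic energy at ωB97M-V/def2-TZVP on geometries from B3LYP-D3(BJ)/def2-SVP in the gas phase and a barrier is counted from the separated molecules. What does it cost to bend the partners into this geometry? Partner A takes 4.1 kcal/mol of electronic energy to distort partner A into its transition-state shape at B3LYP-D3(BJ)/def2-SVP in the gas phase. Partner B takes 6.8 kcal/mol of electronic energy to distort partner B into its transition-state shape at B3LYP-D3(BJ)/def2-SVP in the gas phase. Between them the calculation has an electronic interaction energy of -11.4 kcal/mol between the two distorted partners at the transition state at B3LYP-D3(BJ)/def2-SVP in the gas phase. The step as a whole comes with a reaction energy that comes to -93.7 kcal/mol between the separate, relaxed molecules of the two sides, in electronic energy at ωB97M-V/def2-TZVP//B3LYP-D3(BJ)/def2-SVP in the gas phase.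

So how high is the pass? The climb comes out as a 5.5 kcal/mol barrier above the complex of the two partners, in electronic energy at ωB97M-V/def2-TZVP//B3LYP-D3(BJ)/def2-SVP in the gas phase. The closing figure is a 0.6 kcal/mol barrier above the separated molecules, in electronic energy at ωB97M-V/def2-TZVP//B3LYP-D3(BJ)/def2-SVP in the gas phase. The blind forecast of 15.0 kcal/mol for the barrier in electronic energy above the separated molecules at ωB97M-V/def2-TZVP//B3LYP-D3(BJ)/def2-SVP in the gas phase was 14.4 kcal/mol too high.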